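Question: for the loss of carbon monoxide from `[O:3]=[C:8]1[C@@H:4]2CC[C@H:2]1[CH:1]=[C:9]2Oc1ccccc1`, which bonds change, and how does the computed barrier differ among the levels applied to the same set of optimised structures?

Answer. Two bonds have to be given up, C2-C8 breaks and C4-C8 breaks, and no bond between previously unbonded atoms is made. In the labelled reactant `c1ccc(O[C:9]2=[CH:1][C@@H:2]3CC[C@H:4]2[C:8]3=[O:3])cc1` the carbonyl carbon C8 is a one-atom bridge: it is bonded to the two bridgehead carbons C2 and C4 and doubly to O3. The bridgeheads are also joined by a chain of two methylene groups and by the pair C1 and C9, which share a double bond; C9 carries the phenoxy group. Once C8 has left with O3 as `[O+:3]#[C-:8]`, what remains is a six-membered ring, `c1ccc(O[C:9]2=[CH:4]CC[CH:2]=[CH:1]2)cc1`. In that ring C2-C1 rises to a double bond and C9-C4 rises to a double bond, while C1-C9 drops to a single bond. The bond C8-O3, drawn double in the ketone, is drawn triple in carbon monoxide. The whole change is `c1ccc(O[C:9]2=[CH:1][C@@H:2]3CC[C@H:4]2[C:8]3=[O:3])cc1>>[O+:3]#[C-:8].c1ccc(O[C:9]2=[CH:4]CC[CH:2]=[CH:1]2)cc1`.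

The saddle point and the minima on both sides were optimised at B3LYP-D3(BJ)/def2-SVP; every other level is a single point on those structures. Two things are open. What does each change of level do to the barrier of this step? And how high is the barrier at each level?

A convention for the energies comes in at this point: the level is B3LYP-D3(BJ)/def2-SVP in the gas phase and the energies are given in electronic energy, unless something else is named; a barrier is counted from the reactant at its lowest located minimum.

The shifts are taken with the levels in the order of their names. Keeping the same density functional with the other basis set, going from B3LYP-D3(BJ)/def2-SVP to B3LYP-D3(BJ)/def2-TZVP//B3LYP-D3(BJ)/def2-SVP, in electronic energy in the gas phase, lowers the barrier, counted from the reactant at its lowest located minimum, by 2.9 kcal/mol. For the next level, going from B3LYP-D3(BJ)/def2-SVP to M06-2X/6-31G(d)//B3LYP-D3(BJ)/def2-SVP, in electronic energy in the gas phase, raises the barrier, counted from the reactant at its lowest located minimum, by 2.2 kcal/mol. Two levels remain. For one of them, going from B3LYP-D3(BJ)/def2-SVP to ωB97X-D/6-311+G(d,p)//B3LYP-D3(BJ)/def2-SVP, in electronic energy in the gas phase, raises the barrier, counted from the reactant at its lowest located minimum, by 6.0 kcal/mol. For the other, going from B3LYP-D3(BJ)/def2-SVP to ωB97X-D/def2-TZVP//B3LYP-D3(BJ)/def2-SVP, in electronic energy in the gas phase, raises the barrier, counted from the reactant at its lowest located minimum, by 5.6 kcal/mol.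

Now the barriers themselves, in the same order: keeping the structures of the saddle point and of the minima on both sides as B3LYP-D3(BJ)/def2-SVP gave them, the barrier in electronic energy above the reactant at its lowest located minimum in the gas phase is 33.6 kcal/mol at B3LYP-D3(BJ)/def2-SVP, 30.7 kcal/mol at B3LYP-D3(BJ)/def2-TZVP, 35.8 kcal/mol at M06-2X/6-31G(d), 39.6 kcal/mol at ωB97X-D/6-311+G(d,p) and 39.2 kcal/mol at ωB97X-D/def2-TZVP.

The reaction energies answer a separate matter, namely where the two separated products lie relative to the ketone. At the level of the optimisation the calculation gives a reaction energy of 9.4 kcal/mol in electronic energy between the separate, relaxed molecules of the two sides at B3LYP-D3(BJ)/def2-SVP in the gas phase. The second level yields a reaction energy of 3.6 kcal/mol in electronic energy between the separate, relaxed molecules of the two sides at B3LYP-D3(BJ)/def2-TZVP//B3LYP-D3(BJ)/def2-SVP in the gas phase. The third comes out with a reaction energy of 8.9 kcal/mol in electronic energy between the separate, relaxed molecules of the two sides at M06-2X/6-31G(d)//B3LYP-D3(BJ)/def2-SVP in the gas phase. The fourth has a reaction energy of 9.7 kcal/mol in electronic energy between the separate, relaxed molecules of the two sides at ωB97X-D/6-311+G(d,p)//B3LYP-D3(BJ)/def2-SVP in the gas phase. The fifth and final entry is a reaction energy of 8.6 kcal/mol in electronic energy between the separate, relaxed molecules of the two sides at ωB97X-D/def2-TZVP//B3LYP-D3(BJ)/def2-SVP in the gas phase.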